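The question: which bonds have to be broken and made between the labelled atoms of `Clc1ccc([C:7]2=[CH:2][C@H:8]3O[C@@H:5]2[CH:6]=[CH:3]3)cc1>>Clc1ccc([C:7]#[CH:2])cc1.o1[cH:8][cH:3][cH:6][cH:5]1`, and what barrier does the calculation give for this step? The step drawn here, read from left to right, is a retro-Diels-Alder loss of an alkyne from a 7-oxanorbornadiene to a furan.

C8-C2 and C5-C7 have to break, and no new link arises between atoms that were apart in the reactant: every other change is one of bond order between atoms already joined. The reactant `Clc1ccc([C:7]2=[CH:2][C@@H:8]3[CH:3]=[CH:6][C@H:5]2O3)cc1` is a bicyclic ether. Its two bridgehead carbons, C8 and C5, each bear one hydrogen and are linked by three bridges. One bridge is the single oxygen atom. The second is the pair C3 and C6, joined by a double bond, each bearing one hydrogen. The third is the pair C2 and C7, also joined by a double bond. C2 is bonded to C8 and bears one hydrogen. C7 is bonded to C5 and bears the para-chlorophenyl group, the one substituent on the bicycle. The carbon skeleton contains a six-membered ring of C8, C2, C7, C5, C6 and C3, and the oxygen bridge divides it into two five-membered rings. The two breaking bonds are the ones that tie the pair C2 and C7 to the bridgeheads.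

One product is the terminal alkyne `[CH:2]#[C:7]c1ccc(Cl)cc1`, in which C7-C2 is a triple bond, with the aryl group on C7 and the hydrogen on C2. The other is furan `[cH:6]1[cH:3][cH:8]o[cH:5]1`, a five-membered ring of the oxygen, C8, C3, C6 and C5, in which C8-C3 and C6-C5 rise to double bonds and C3-C6 drops to a single bond.

Both barriers are electronic energies in the gas phase, counted from the reactant at its lowest located minimum, on geometries from B3LYP-D3(BJ)/def2-SVP. Between B3LYP-D3(BJ)/def2-SVP and B3LYP-D3(BJ)/def2-TZVP this step's barrier moves by -1.7 kcal/mol: from 35.3 kcal/mol to 33.6 kcal/mol. In its class, 153 steps computed alike, the same change comes to -1.6 kcal/mol in the median and to between -2.4 kcal/mol and -1.2 kcal/mol in eight of ten: this step lies inside that span. In eight of ten or more of these steps the class's median, added to the barrier at B3LYP-D3(BJ)/def2-SVP, gave the barrier at B3LYP-D3(BJ)/def2-TZVP to within 0.8 kcal/mol: on a next step of the class computed alike allow for that much. For this step too the sum came within the allowance: 33.7 kcal/mol, 0.1 kcal/mol from its barrier at B3LYP-D3(BJ)/def2-TZVP. With the geometries unchanged, a better level, ωB97M-V/def2-TZVP, gives this step a barrier of 41.8 kcal/mol.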